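`FC(F)(F)/[CH:9]=[CH:1]/[CH:3]=[CH2:5].O=C/[CH:2]=[CH:8]/C(F)(F)F`

The ring in which the bonds change has six reacting atoms, C5, C3, C1, C9, C2 and C8, and two open-chain molecules supply them: `FC(F)(F)/[CH:9]=[CH:1]/[CH:3]=[CH2:5].O=C/[CH:2]=[CH:8]/C(F)(F)F>>O=C[C@H:2]1[C@@H:9](C(F)(F)F)[CH:1]=[CH:3][CH2:5][C@@H:8]1C(F)(F)F`. Four of these carbons belong to the diene. In its chain C9 carries a double bond to C1, C1 is joined by a single bond to C3, and C3 carries a double bond to C5. C5 is an unsubstituted methylene end, and the other end, C9, bears a trifluoromethyl group. The remaining two carbons belong to the aldehyde, whose double bond is C2-C8. C2 bears the formyl group and C8 a trifluoromethyl group, and the two groups stand trans across that double bond as drawn. The path treated here is endo, with the formyl group as reference group, and the carbonyl group on C2 is s-cis. C5 forms a new bond to C8, and C9 forms a new bond to C2. In the same step C1-C9, C3-C5 and C2-C8 each drop to a single bond, while C1-C3 rises to a double bond. The product is a cyclohexene, with a new ring of six carbon atoms. In it C2 bears the formyl group between C8 and C9, which each bear a trifluoromethyl group, and C5 is a ring methylene.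

The numbers of 39 reactions of our own computing, each, as drawn, a Diels-Alder reaction, stand together on a card (a summary in numbers, counted over reactions of one class) of this reaction's class; all of them pair a 1-substituted open-chain diene with an (E)-1,2-disubstituted alkene; where a reaction has more than one path, the card counts the one that puts the dienophile's carbonyl, cyano or nitro group on its double bond endo (under the diene, towards its two inner carbons) and places the carbon that bears it 1,2 to the diene's substituted carbon on the new ring. The setting: electronic energy, ωB97M-V/def2-TZVP//B3LYP-D3(BJ)/def2-SVP, the gas phase; a barrier is measured from the separated molecules. On the card the middle eight tenths of the barriers run from 15.1 kcal/mol to 24.7 kcal/mol, around a median of 18.4 kcal/mol. With each member left out in turn, the median of the others misses its barrier by 3.1 kcal/mol on the mean and comes within two kcal/mol for 51% of them. Estimated from the other members alone, this reaction's barrier is 18.4 kcal/mol. For this reaction the calculation gives a barrier of 13.9 kcal/mol. Among the card's barriers this one lies under the lower end of the span that holds eight of ten. At 4.5 kcal/mol too high, the estimate's miss is larger than the card's mean error of 3.1 kcal/mol. For the two forming bonds the card keeps two counts: one of the shorter and one of the longer in each reaction; at the saddle point, the shorter forming bond (C5-C8 here) measures 1.99 Å to 2.17 Å in eight of ten of the card's reactions, 2.07 Å by the card's estimate and 2.12 Å in the calculation; the longer forming bond (C9-C2 here) measures 2.30 Å to 2.57 Å in eight of ten of the card's reactions, 2.46 Å by the card's estimate and 2.46 Å in the calculation.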